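`O=c1o[cH:7][c:1](C(F)(F)F)[cH:2][cH:4]1.C[C:3]#[C:9]C(F)(F)F>>C[C:3]1=[C:9](C(F)(F)F)[C@@H:4]2C(=O)O[C@H:7]1[C:1](C(F)(F)F)=[CH:2]2`

`C[c:1]1[cH:2][cH:4]c(=O)o[cH:7]1.C[C:3]#[C:9]C(F)(F)F>>C[C:1]1=[CH:2][C@H:4]2C(=O)O[C@@H:7]1[C:3](C)=[C:9]2C(F)(F)F`

The pair shown is made of two reactions of a single class: each time, from left to right as drawn, a Diels-Alder reaction of a 2-pyrone with an alkyne.

Both reactions have the same alkyne on the left-hand side, with a methyl group on C3 and a trifluoromethyl group on C9. Its partner in each is a pyrone ring, in which C7 is bonded to the ring oxygen and C4 to the carbonyl carbon, with C1 and C2 between them. Each right-hand side is a single molecule, a bicycle with C4 and C7 as its bridgeheads. Three two-atom bridges join them: C1 and C2, C3 and C9, and the carbonyl carbon with the ring oxygen.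

Two bonds form in both reactions, C4-C9 and C7-C3, and the drawing shows no connection between atoms gone. C9-C3 is a triple bond on the left-hand side and a double bond on the right-hand side. C2-C1 rises to a double bond, while C4-C2 and C1-C7 drop to single bonds.

The one group that is changed sits on C1: the pyrone of the trifluoromethyl member carries a trifluoromethyl group there, and the pyrone of the methyl member carries a methyl group. On the left-hand side, this group stands on an atom whose bonds change, and neither new bond ends on that atom. C7, where C7-C3 forms, is the neighbour of C1, and C4, where C4-C9 forms, lies one atom further off, past C2. On the right-hand side, the group stands on the alkene carbon C1, next to the bridgehead C7.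

Reaction energies are ranked with their signs, the more negative being the lower, and not ranked at 1.0 kcal/mol or less apart; both reaction energies are defined alike: the difference between the separate, relaxed molecules of the two sides, with the left-hand side subtracted; the level B3LYP-D3(BJ)/def2-SVP and the gas phase are common to the four reaction energies; reactants and products keep the structures optimised at B3LYP-D3(BJ)/def2-SVP, where their harmonic frequencies are computed as well; each free energy is that of ideal gases at 1 atm and 298.15 K; both reactions join two molecules into one; the entropy lost with the free motion of two molecules enters only the free energy, with a plus sign.

In electronic energy the reaction energy of the trifluoromethyl member is -41.0 kcal/mol and that of the methyl member -41.2 kcal/mol, 0.2 kcal/mol from each other: no lower member is named.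

In free energy, -22.0 kcal/mol is computed as the reaction energy of the trifluoromethyl member, -23.6 kcal/mol as that of the methyl member; the methyl member's reaction energy is the lower of the two, by 1.6 kcal/mol.

Subtracting the trifluoromethyl member's reaction energy from the methyl member's gives the energy of a formal exchange: the methyl member's reaction forwards, the trifluoromethyl member's backwards.

Between electronic energy and free energy the shifts in reaction energy are +19.0 kcal/mol for the trifluoromethyl member, +17.6 kcal/mol for the methyl member: the difference goes from -0.2 kcal/mol to -1.6 kcal/mol, a change of 1.4 kcal/mol.

For this class the count runs over 533 pairs, which draw on 315 reactions: the median shift of a reaction energy is 17.9 kcal/mol in size, the median change of a difference 0.6 kcal/mol; eight in ten differences change by 1.9 kcal/mol or less; a lower member is named in electronic energy in 414 pairs; in free energy that member stays lower in 359, gives way in 2, and the call is too close in 53; this pair is one of the pairs counted for the class.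

For a pair of the class that was not counted, take the difference as it stands in electronic energy and use that value in free energy: eight pairs out of ten stay within 1.9 kcal/mol; the ranking is kept in 359 of 414 ranked pairs; for a single reaction energy the median shift is 17.9 kcal/mol: at least twice a difference's 0.6 kcal/mol; agreement between the two settings is counted; the accuracy of the harmonic treatment is a separate matter.

For this pair the rule is off by 1.4 kcal/mol, a miss within the 1.9 kcal/mol that covers eight pairs in ten; and a ranking is possible in free energy (the methyl member lower) but not in electronic energy.

How often such an estimate holds was counted on some computed cases of the class; for further cases it may hold less often.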